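The exam question: follow the reaction `C1COC([C:2]#[N+:8][S-:4])O1.Clc1cccc([C:5]#[N:6])c1>>Clc1cccc(-[c:5]2[s:4][n:8][c:2](C3OCCO3)[n:6]2)c1` along its path, from the reactant end to the product end.

At the reactant end there are two molecules. One of them, `C1COC([C:2]#[N+:8][S-:4])O1`, has three atoms in a row, C2, N8 and S4. C2 is joined to N8 by a triple bond, and N8 is joined to S4. N8 carries a formal positive charge and S4 a formal negative charge. C2 also bears a ring, through the carbon that stands between two oxygen atoms. That ring is five-membered, with two oxygen atoms and three carbon atoms. The other molecule, `Clc1cccc([C:5]#[N:6])c1`, is a benzene ring with a chlorine atom and a cyano group meta to each other. C5 is the cyano carbon and N6 the cyano nitrogen, joined by a triple bond. Neither C2-N6 nor S4-C5 exists at this end.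

As drawn, from left to right, this step is a 1,3-dipolar cycloaddition of a nitrile sulfide to a cyano group.

Comparing the two sides of the drawing, two bonds form, C2-N6 and S4-C5. The product holds a new five-membered ring. Going round it, S4 is bonded to C5, C5 to N6, N6 to C2, C2 to N8, and N8 back to S4. C5 bears the benzene ring with its chlorine atom, and C2 bears the ring with the two oxygen atoms. C2-N8 and N6-C5 are drawn triple on the reactant side and belong to the new ring on the product side.

Energies and bond orders now need their convention. Throughout, energies are given in electronic energy at B3LYP-D3(BJ)/def2-SVP in the gas phase and a barrier is counted from the complex of the two partners, unless something else is named. Also, the bond orders are of Wiberg's kind, in the IAO basis and the charges are IAO charges.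

Take the atom pairs C2 with N6 and S4 with C5: at 2% of the stretch of the path in which the bonds change, the electronic energy at B3LYP-D3(BJ)/def2-SVP in the gas phase is 7.8 kcal/mol above the complex of the two partners, with C2-N6 at 2.47 Å (bond order 0.06), S4-C5 at 2.95 Å (0.08).

How high does the energy climb from the complex of the two partners? The calculation gives an 11.6 kcal/mol barrier at B3LYP-D3(BJ)/def2-SVP in the gas phase, in electronic energy, above the complex of the two partners, and beside it stands a 13.9 kcal/mol barrier at ωB97M-V/def2-TZVP//B3LYP-D3(BJ)/def2-SVP in the gas phase, in electronic energy, above the complex of the two partners.

Where on the path does this transition state lie? The transition state is reached at 31% of the stretch of the path in which the bonds change.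

Is it early or late by the bond orders? Early or late is judged here by the bond orders: on average the two forming bonds have come 21% of their way at the transition state (early under 40%, late over 60%), which makes it early; the place on the way, in per cent of the stretch, is a second measure. Along the path the bonds change in one stage.

Return now to C2-N6 and S4-C5: at 100% of the stretch of the path in which the bonds change, the electronic energy at B3LYP-D3(BJ)/def2-SVP in the gas phase is 37.3 kcal/mol below the complex of the two partners, with C2-N6 at 1.39 Å (bond order 1.21), S4-C5 at 1.86 Å (1.07).

The point at 100% of that stretch is not the path's end: its energy stands 10.2 kcal/mol above the minimum at the product end of the path. The calculation finds a -47.5 kcal/mol reaction energy at B3LYP-D3(BJ)/def2-SVP in the gas phase, in electronic energy, between the minima at the two ends of the path.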